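Which bonds are new and which are gone in the step `[CH2:5]=[CH:4][CH:8]=[O:9].C1CO[CH:3]=[CH:1]C1>>C1CO[C@@H:3]2[O:9][CH:8]=[CH:4][CH2:5][C@@H:1]2C1`, and where does this step stand in its class?

On the left, propenal, `[CH2:5]=[CH:4][CH:8]=[O:9]`, has C8 as its aldehyde carbon: C8 bears the carbonyl oxygen O9 and one hydrogen, and it is bonded to C4 of the vinyl group, whose end C5 is a methylene carbon. In the dihydropyran, `[CH:1]1=[CH:3]OCCC1`, the alkene carbon C3 is bonded to the ring oxygen and the alkene carbon C1 to a ring methylene carbon, and each of them carries one hydrogen. As drawn, from left to right, this step is a hetero-Diels-Alder reaction of a heterodiene with an alkene. The right side is one molecule, `[CH:4]1=[CH:8][O:9][C@H:3]2OCCC[C@H:1]2[CH2:5]1`, with two six-membered rings that share the bond C1-C3. One of these rings is the former dihydropyran ring, and the other consists of O9, C8, C4, C5, C1 and C3. C5-C1 is a new bond, and it joins the methylene end of propenal to the ring of the dihydropyran. O9-C3 is the other new bond, and C3 now bears two oxygens, O9 and the ring oxygen, as an acetal carbon. C5-C4, C8-O9 and C1-C3 each drop to a single bond, and C4-C8 rises to a double bond. C1 and C3 are both drawn as stereocentres.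

Each reaction energy is taken between the separate, relaxed molecules of the two sides; electronic energies in the gas phase are used throughout; one set of geometries, optimised at B3LYP-D3(BJ)/def2-SVP, serves both levels. The reaction energy of this step is -33.6 kcal/mol at B3LYP-D3(BJ)/def2-SVP, -25.7 kcal/mol at B3LYP-D3(BJ)/def2-TZVP; the shift is +7.9 kcal/mol. Over 174 counted steps of this class, the same change of level shifts the reaction energy by +7.1 kcal/mol in the median, by +6.6 kcal/mol to +7.9 kcal/mol in eight of ten; among those counted, this step lies at the upper end of that span. For a further step in this class, the estimate of the reaction energy at B3LYP-D3(BJ)/def2-TZVP is the value at B3LYP-D3(BJ)/def2-SVP plus 7.1 kcal/mol; 0.8 kcal/mol is the margin, that span's farthest reach from its median; such a margin covers the move from one level to the other and says nothing of the error left at the second. Applied to this step, the rule turns -33.6 kcal/mol into -26.5 kcal/mol (plus 7.1 kcal/mol); the calculation at B3LYP-D3(BJ)/def2-TZVP has -25.7 kcal/mol; the difference, 0.8 kcal/mol, is inside the margin.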